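Read as drawn, the step is `C=[CH2:3].O=[N:7][O:6]O>>C=[CH:3][N:7]=O.O[OH:6]`. C3 is one end of an alkene: it carries H3, a second hydrogen and a double bond to a methylene end, and no other group sits on it. N7 carries a terminal oxygen through a double bond and O6 through a single bond. O6 in turn is joined to a hydroxyl group, so the second partner is peroxynitrous acid, with an oxygen-oxygen link right next to the nitrogen. Two bonds must form, C3-N7 and H3-O6, and two must break, C3-H3 and O6-N7. The reacting atoms C3, H3, O6 and N7 form a ring of four atoms at the transition state. On the product side C3 bears the nitroso group, and O6 with its neighbouring oxygen belongs to hydrogen peroxide.

From these structures one would expect the two breaking bonds to differ greatly in strength. The forecaster reasoned that C3-H3 should be strong and unactivated, since the methylene end next to C3 would only carry the double bond. The forecaster thought O6-N7 fragile because of the oxygen next to O6 and the repulsion of lone pairs. O6-N7 should therefore stretch substantially before H3 starts to move. O6 should then pull H3 off C3, while N7 should close onto C3. The forecaster concluded that the path through its single transition state would look like two stages, first scission of the weak bond and then the exchange at carbon. The forecaster reasoned that the barrier should be high because C3-H3 would have to break in a four-centre arrangement with no stabilizing group at C3. The weakness of O6-N7 should still keep that barrier below the cost of simply breaking C3-H3. The forecaster reasoned that the new bonds H3-O6 and C3-N7 would more than repay the two bonds lost. That release of energy should pull the transition state toward a central position.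

With those expectations stated, the path can be followed from its reactant end. What follows is electronic energy at B3LYP-D3(BJ)/def2-SVP in the gas phase wherever nothing else is named, with each barrier counted from the complex of the two partners. By bond order is meant the Wiberg bond order in the IAO basis, by charge the IAO charge. The two bonds to compare on the climb are O6-N7 and C3-H3. At 25% of the stretch of the path in which the bonds change the electronic energy at B3LYP-D3(BJ)/def2-SVP in the gas phase is 15.9 kcal/mol above the complex of the two partners, with C3-N7 at 2.54 Å (bond order 0.04), H3-O6 at 1.97 Å (0.03), C3-H3 at 1.08 Å (0.91), O6-N7 at 1.82 Å (0.64).

How far along the path does each breaking bond pass its midpoint? O6-N7 is half changed at 33% of the stretch of the path in which the bonds change, and C3-H3 is half changed at 62% of that stretch. For this pair of breaking bonds, the blind forecast that O6-N7 would change before C3-H3 along the path holds: along the path O6-N7 changes before C3-H3. The forming bonds are the next question. Along the path O6-N7 changes before C3-N7, and along the path O6-N7 changes before H3-O6. The transfer of H3 is a separate matter, and it concerns the two bonds that this atom shares in turn. Along the path C3-H3 and H3-O6 change together. What do these relations amount to for the shape of the path as a whole? The blind forecast that the path would run in two stages does not hold: the path runs in one stage.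

Where on that path does the energy maximum lie? The transition state comes at 62% of the stretch of the path in which the bonds change. The blind forecast that the transition state would be central holds: judged by how far the bond changes have come, the transition state is central. What do the four bonds look like at that saddle point? At 62% of the stretch of the path in which the bonds change the electronic energy at B3LYP-D3(BJ)/def2-SVP in the gas phase is 45.1 kcal/mol above the complex of the two partners, with C3-N7 at 2.06 Å (bond order 0.41), H3-O6 at 1.30 Å (0.35), C3-H3 at 1.31 Å (0.47), O6-N7 at 2.14 Å (0.34). At the transition state, C3-N7 is less advanced than O6-N7, and at the transition state, O6-N7 is further along than H3-O6.

How high is this saddle point? The climb to it amounts to a barrier of 45.1 kcal/mol in electronic energy above the complex of the two partners at B3LYP-D3(BJ)/def2-SVP in the gas phase. Beside it stands a barrier of 55.1 kcal/mol in electronic energy above the complex of the two partners at ωB97M-V/def2-TZVP//B3LYP-D3(BJ)/def2-SVP in the gas phase. The blind forecast of 38.0 kcal/mol for the barrier in electronic energy above the complex of the two partners at B3LYP-D3(BJ)/def2-SVP in the gas phase was 7.1 kcal/mol too low.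

The other point to inspect lies at the close of the stretch of bond change, and all four bonds deserve a look there.
At 100% of the stretch of the path in which the bonds change the electronic energy at B3LYP-D3(BJ)/def2-SVP in the gas phase is 9.9 kcal/mol above the complex of the two partners, with C3-N7 at 1.52 Å (bond order 1.00), H3-O6 at 0.98 Å (0.83), C3-H3 at 2.13 Å (0.02), O6-N7 at 2.37 Å (0.06). At 100% of that stretch the path is not yet at its end: the energy there lies 9.5 kcal/mol above the minimum at the product end of the path. The step comes with a reaction energy in electronic energy between the minima at the two ends of the path at B3LYP-D3(BJ)/def2-SVP in the gas phase that comes to 0.4 kcal/mol.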